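`CC(C)O[C:4](=[O:5])[N:7](C)[SiH3:6]`

In the drawn reactant, C4 carries three partners: the isopropoxy oxygen, the doubly bonded O5 and N7. N7 in turn bears a methyl group and the silyl group, whose silicon is Si6. The reaction as drawn is `CC(C)O[C:4](=[O:5])[N:7](C)[SiH3:6]>>CC(C)O/[C:4]([O:5][SiH3:6])=[N:7]\C`. As drawn, from left to right, this step is a 1,3-shift of a silyl group from nitrogen to oxygen. Si6-O5 forms and Si6-N7 breaks, while N7-C4 rises to a double bond and C4-O5 drops to a single bond. In the drawn product the silyl group stands on O5, and N7 keeps its methyl group.

From these structures one would expect Si6 to be bonded to N7 and O5 at once, in a ring closed through C4. The forecaster reasoned that silicon would readily become five-coordinate and would hold both partners in that way. The forecaster expected one concerted passage through one transition state, with no intermediate. The forecaster also expected O5 to bind silicon before Si6-N7 stretched, with the new bond running ahead of the breaking one. The forecaster judged that the angular reorganisation at C4 would place the transition state midway. The forecaster reasoned about the height of the barrier by setting the cost of this ring against the ease with which silicon would become five-coordinate.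

For the energies along this path, energies are given in electronic energy at B3LYP-D3(BJ)/def2-SVP in the gas phase, unless something else is named, and a barrier is counted from the minimum at the reactant end of the path. By bond order is meant the Wiberg bond order in the IAO basis, by charge the IAO charge. The two bonds to look at on the path are Si6-O5 and Si6-N7. In the calculation, at 26% of the stretch of the path in which the bonds change the electronic energy at B3LYP-D3(BJ)/def2-SVP in the gas phase is 9.4 kcal/mol above the minimum at the reactant end of the path, with Si6-O5 at 2.18 Å (bond order 0.20), Si6-N7 at 1.86 Å (0.71).

Where does the transition state lie? The transition state lies at 53% of the stretch of the path in which the bonds change. The blind forecast that the transition state would be central holds: judged by how far the bond changes have come, the transition state is central.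

How high is that transition state? The calculation gives a 19.2 kcal/mol barrier in electronic energy above the minimum at the reactant end of the path at B3LYP-D3(BJ)/def2-SVP in the gas phase, and beside it stands a 16.9 kcal/mol barrier in electronic energy above the minimum at the reactant end of the path at ωB97M-V/def2-TZVP//B3LYP-D3(BJ)/def2-SVP in the gas phase. For the height, the blind forecast of 23.0 kcal/mol for the barrier in electronic energy above the minimum at the reactant end of the path at B3LYP-D3(BJ)/def2-SVP in the gas phase was 3.8 kcal/mol too high.

Do Si6-O5 and Si6-N7 change together or one after the other? Si6-O5 reaches half of its change at 46% of the stretch of the path in which the bonds change, and Si6-N7 reaches half of its change at 53% of that stretch. As to the sequence, the blind forecast that Si6-O5 would change before Si6-N7 along the path has the numbers leaning in its favour: they put Si6-O5 ahead, though not by enough on every measure for a firm call. The forecast that the path would run in one stage holds: along the path the bonds change in one stage.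

Turning again to Si6-O5 and Si6-N7, at 100% of the stretch of the path in which the bonds change the electronic energy at B3LYP-D3(BJ)/def2-SVP in the gas phase is 13.8 kcal/mol above the minimum at the reactant end of the path, with Si6-O5 at 1.74 Å (bond order 0.68), Si6-N7 at 2.56 Å (0.13). The step as a whole carries a reaction energy of 13.2 kcal/mol in electronic energy between the minima at the two ends of the path at B3LYP-D3(BJ)/def2-SVP in the gas phase.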